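`C/C=[C:8](O)\[C:3]([OH:6])=[CH:9]/N`

A hydroxyl group sits on C3, a second hydroxyl group on C8, and an amino group on C9, the end of the chain in this open-chain diene: `C/C=[C:8](O)\[C:3]([OH:6])=[CH:9]/N>>[H]/[O+:6]=[C-:3]\[CH:9](N)/[C:8](O)=C\C`. A carbon-carbon bond forms, a carbon-carbon bond breaks, a carbon-oxygen single bond becomes a double bond and a carbon-carbon double bond becomes a single bond: this step and the other members of its class, steps that start from one molecule, taken from a public data set and computed anew, share this pattern of bonds. The sorting looks at the changing bonds and at which of them share an atom, at nothing beyond in the molecule; the members hold up to 10 non-hydrogen atoms. The five carbon atoms of the reactant run from a methyl group through a carbon-carbon double bond to C8, then by a single bond to C3, and by a second double bond to C9. O6 is the oxygen of the hydroxyl group on C3, and C9 carries one hydrogen beside its amino group. C3 stands between C8 and C9, which share no bond in the reactant. C3-C8 breaks and C8-C9 forms, which carries C8, with its hydroxyl group and its double bond, from C3 onto C9. In the same step C3-O6 rises to a double bond and C3-C9 drops to a single bond. In the product C3 is the new end of the chain, bonded to O6 and C9 and bearing a formal negative charge, O6 bears a formal positive charge, and C9 has four single bonds, to hydrogen, the amino nitrogen, C3 and C8. At the saddle point C3, C8 and C9 form a three-membered ring, and O6 lies outside it. Geometries from B3LYP-D3(BJ)/def2-SVP; on them electronic energies in the gas phase, barriers from the minimum at the reactant end of the path. 67.0 kcal/mol at M06-2X/def2-TZVP, 66.0 kcal/mol at ωB97M-V/def2-TZVP: this step's barrier moves by -1.0 kcal/mol between the two. The 73 steps of its class computed alike show -1.0 kcal/mol in the median for that change, eight of ten between -1.7 kcal/mol and 0.0 kcal/mol: this step lies inside that span. What carries over to a next step computed alike is the barrier at M06-2X/def2-TZVP plus the class's median, with an allowance of 1.0 kcal/mol, as an estimate of the barrier at ωB97M-V/def2-TZVP: of the steps counted, eight of ten or more bear that out. Taken as it is, this step's barrier at M06-2X/def2-TZVP misses the one at ωB97M-V/def2-TZVP by 1.0 kcal/mol; once the median is added the distance is 0.0 kcal/mol (the sum: 66.0 kcal/mol): within the allowance. The 73 steps counted include this step.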